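Which groups sit on the reacting atoms? In `C/[C:7](C[CH:5]=[C:1]=O)=[CH:3]\O` C1 is the central carbon of a ketene unit and carries the ketene oxygen, while C5 is the outer ketene carbon. C3 is the alkene carbon that bears the hydroxyl group. C7 is its partner in the double bond and bears a methyl group. One methylene group links C7 to C5.

Which bonds must change to reach `C[C:7]12C[CH:5]1[C:1](=O)[CH:3]2O`? C3-C1 forms and C7-C5 forms. C7-C3 drops to a single bond, and C5-C1 drops to a single bond as well. The drawn product holds a ring of four carbons made of C7, C5, C1 and C3. It also holds a ring of three carbons made of C7, the methylene carbon and C5. The two rings share one edge.

What would one expect from the structures alone? The forecaster reasoned that C1 is the electrophilic site of the ketene and, mistakenly, that the hydroxyl oxygen pushes electron density onto C3, whereas an enol's oxygen makes the far carbon, here C7, the nucleophilic one. From that mistaken premise it reasoned that C3 would attack C1 as the opening event. The closure between C5 and C7 was expected to demand a large distortion of the short tether, so it should come afterwards. The forecaster concluded that one transition state would be passed in two recognizable stages. The transition state was expected to be central. The forecaster thought that making two small rings at once should push the barrier above that of an ordinary ketene cycloaddition.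

Two conventions are needed for the path. On energies, unless something else is named, an energy here is an electronic energy at B3LYP-D3(BJ)/def2-SVP in the gas phase, and a barrier is counted from the minimum at the reactant end of the path. On bonding, bond orders are Wiberg bond orders in the IAO basis.

Where do the four reacting atoms stand at the start of the stretch? The calculation finds that at 1% of the stretch of the path in which the bonds change the electronic energy at B3LYP-D3(BJ)/def2-SVP in the gas phase is 12.8 kcal/mol above the minimum at the reactant end of the path, with C7-C5 at 2.34 Å (bond order 0.02), C3-C1 at 2.39 Å (0.08).

The next place to look is the top of the profile, again at the two forming bonds. There, at 49% of that stretch the energy is 22.6 kcal/mol, with C7-C5 at 2.15 Å (bond order 0.23), C3-C1 at 1.78 Å (0.57).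

Where does this top lie on the way? The blind forecast that the transition state would be central holds: judged by how far the bond changes have come, the transition state is central.

Do the two new bonds change one after the other? As to the sequence, the forecast that C3-C1 would change before C7-C5 along the path holds: along the path C7-C5 lags behind C3-C1.

Does that sequence divide the path? On the shape of the path, the forecast that the path would run in two stages does not hold: along the path the bonds change in one stage.

How high is the climb? The path's own profile yields a 22.6 kcal/mol barrier in electronic energy above the minimum at the reactant end of the path at B3LYP-D3(BJ)/def2-SVP in the gas phase. A single-point energy on the same geometries gives a 24.2 kcal/mol barrier in electronic energy above the minimum at the reactant end of the path at ωB97M-V/def2-TZVP//B3LYP-D3(BJ)/def2-SVP in the gas phase. For the height itself, the blind forecast of 28.0 kcal/mol for the barrier in electronic energy above the minimum at the reactant end of the path at B3LYP-D3(BJ)/def2-SVP in the gas phase was 5.4 kcal/mol too high.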